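Two groups sit on the ring carbon of `COC(=O)OCC1(Cl)N=N1`: a chlorine and a methylene group, and that methylene is tied through an oxygen to a methyl carbonate. The step as drawn, with its reacting atoms labelled, is `COC(=O)OC[C@@:6]1([Cl:1])[N:7]=[N:2]1>>COC(=O)OC[C:6][Cl:1].[N:7]#[N:2]`. The step drawn here, read from left to right, is a loss of dinitrogen from a diazirine to a carbene.

The ring of the left-hand molecule has three atoms, one carbon and two nitrogens, and the two nitrogens share a double bond. In the labelled drawing the ring carbon is C6, the chlorine on it is Cl1, and the nitrogens are N7 and N2. Neither nitrogen carries a substituent. C6 has four neighbours on the left side: Cl1, the methylene carbon, N7 and N2. Two bonds break, C6-N7 and C6-N2, and the ring is gone. The right side holds two separate molecules. One is the carbene `COC(=O)OC[C:6][Cl:1]`, in which C6 has two neighbours, Cl1 and the methylene carbon. The other is dinitrogen, `[N:7]#[N:2]`, made up of N7 and N2. No bond between two previously unconnected atoms appears on the product side; N7-N2 is present on both sides and is drawn triple in the dinitrogen.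

The geometries come from B3LYP-D3(BJ)/def2-SVP and stay the same at both levels; by reaction energy is meant the difference between the separate, relaxed molecules of the two sides; the comparison is of electronic energies in the gas phase. At B3LYP-D3(BJ)/def2-SVP this step's reaction energy is 11.4 kcal/mol; at B3LYP-D3(BJ)/def2-TZVP it is 3.7 kcal/mol: a shift of -7.7 kcal/mol. For this class (107 counted steps), shifts run from -8.5 kcal/mol to -7.2 kcal/mol in eight cases of ten, with a median of -7.9 kcal/mol; this step, one of those counted, lies inside that span. As to a further step of the class, its reaction energy at B3LYP-D3(BJ)/def2-SVP less 7.9 kcal/mol stands for the one at B3LYP-D3(BJ)/def2-TZVP, allowing 0.7 kcal/mol (how far the span above reaches from its median); that margin is on the change of level alone. This step by the rule: 11.4 kcal/mol less 7.9 kcal/mol comes to 3.5 kcal/mol; the value computed at B3LYP-D3(BJ)/def2-TZVP is 3.7 kcal/mol; 0.2 kcal/mol apart, inside the margin.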